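In `CC(=O)[N-:1][N+:7](C)=[CH2:8].CC(=O)O[CH:9]=[CH2:2]>>CC(=O)O[C@@H:9]1[N:1](C(C)=O)[N:7](C)[CH2:8][CH2:2]1` the bonds to be made are C8-C2 and N1-C9, and the bonds that drop to a single bond are C8-N7 and C2-C9; no bond breaks outright. The step drawn here, read from left to right, is a 1,3-dipolar cycloaddition of an azomethine imine to an alkene. The azomethine imine `[CH2:8]=[N+:7](C)[N-:1]C(C)=O` contains a chain of three atoms, N1, N7 and C8, with N7 in the middle. N1 carries a formal negative charge and an acetyl group, attached through the carbonyl carbon. N7 carries a formal positive charge and a methyl group, and it is joined to N1 by a single bond and to C8 by a double bond. C8 is a methylene end with two hydrogens and no other substituent. The alkene, vinyl acetate `[CH2:2]=[CH:9]OC(C)=O`, has its double bond between C9 and C2. C9 bears one hydrogen and the acetoxy group, attached through its single-bonded oxygen, whereas C2 is a methylene end with two hydrogens. The pairing of the ends is fixed by the drawing: the methylene end C8 bonds to the methylene end C2, and the acetylated nitrogen N1 bonds to C9, the carbon with the acetoxy group. The product `CC(=O)O[C@H:9]1[CH2:2][CH2:8][N:7](C)[N:1]1C(C)=O` is a neutral molecule with a new five-membered ring of two adjacent nitrogens and three carbons. The formal charges on N1 and N7 are gone. N1 now bears the acetyl group and C9, N7 bears the methyl group and C8, and C9 has become a stereocentre with acetoxy, hydrogen, N1 and C2 as its four substituents. Geometries from B3LYP-D3(BJ)/def2-SVP; on them electronic energies in the gas phase, barriers from the separated molecules. The path computed for this step runs through the endo saddle point. At B3LYP-D3(BJ)/def2-SVP this step's barrier is 6.0 kcal/mol, at ωB97M-V/def2-TZVP 14.5 kcal/mol: a move by +8.5 kcal/mol. The class's own record, 95 steps computed alike: a median move of +5.7 kcal/mol, eight of ten from +5.0 kcal/mol to +7.1 kcal/mol: this step lies over the upper end of that span. The barrier at B3LYP-D3(BJ)/def2-SVP with the class's median added came within 1.4 kcal/mol of the barrier at ωB97M-V/def2-TZVP in eight of ten or more of these steps: allow for as much on a next step of the class. This step's own sum, 11.7 kcal/mol, misses its barrier at ωB97M-V/def2-TZVP by 2.8 kcal/mol: more than the allowance; without the median added the miss is 8.5 kcal/mol; this step is itself among the 95 steps counted.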